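How high is the barrier in this molecule? Start with the drawing, and let the figures come after it.

`COc1ccc(S(=O)(=O)[N:6](Cc2cc3c(cn2)OC(C)(C)C=C3)[CH:5]2[CH2:4][CH2:1][CH2:3][CH2:2][CH2:7]2)cc1OC`

Follow the labelled atoms. C1, C4, C5, C7, C2 and C3 close a saturated carbon ring, bonded in that order. C4 and C7 flank C5, and C3 lies across the ring from it. Every ring atom apart from C5 carries hydrogens alone, and C5 holds N6. That nitrogen bears a sulfonyl group attached to a dimethoxyphenyl ring. It also bears a methylene bridge to a pyridine ring, which is fused to an oxygen-containing ring with methyl groups on a shared carbon. All of that hangs from the saturated ring through the C5-N6 bond.

What happens here is a cyclohexane ring leaving its chair.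

The drawing leaves some questions open. Where does N6 sit at the start? What shape does the ring reach at the far end? How does the pucker run along the path? How high is the climb, and where does it end?

In the chair, N6 on C5 is equatorial. The two minima are a chair and a boat-like form. The total pucker of the ring reads 0.58 Å at the transition state, against 0.57 Å in the chair and 0.76 Å in the boat-like form.

Energies are electronic, for the gas phase, and a barrier counts from the starting minimum; a free energy is named as such. OrbMol v2 mimics ωB97M-V/def2-TZVPD; it is a neural network potential and no DFT calculation; only one starting conformer was followed.

The ring crosses a 10.2 kcal/mol barrier in electronic energy. Thermal corrections turn that into a barrier of 10.4 kcal/mol in free energy (298 K, Grimme's low modes). The second minimum sits 5.6 kcal/mol above the first in electronic energy. The free energy of the step comes to 5.7 kcal/mol. The path also has a barrier of 4.6 kcal/mol in electronic energy for the way back.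

Other ways out of this chair, and the other chair, were not computed.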